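`C[N:5]=[N+:8]=[N-:6].CS(=O)(=O)[C:2](C)=[CH2:3]>>CS(=O)(=O)[C@:2]1(C)[N:5](C)[N:8]=[N:6][CH2:3]1`

`C=C[N:5]=[N+:8]=[N-:6].CS(=O)(=O)[C:2](C)=[CH2:3]>>C=C[N:5]1[N:8]=[N:6][CH2:3][C@@:2]1(C)S(C)(=O)=O`

One class holds both reactions shown: taken from left to right as drawn, either one is a 1,3-dipolar cycloaddition of an azide to an alkene.

The methyl member and the vinyl member share their alkene: C2 is double-bonded to the methylene end C3, and C2 also carries a methyl group and a methylsulfonyl group. That alkene stands on the left-hand side of each reaction beside an azide, a chain of three nitrogens with N5 joined to N8 and N8 joined to N6; N5 bears the substituent, N8 the positive formal charge and N6 the negative one. The right-hand side of each reaction is one molecule, with a five-membered ring running C2, N5, N8, N6, C3 and back to C2. The changes are the same for both members. N5-C2 and N6-C3 are the two new bonds. C2-C3 drops to a single bond, and N5-N8 drops to a single bond. No connection between atoms is lost outright, and the formal charges on N8 and N6 are gone. The one changed group is the substituent on N5: a methyl group in the methyl member, a vinyl group in the vinyl member. On the left-hand side it sits on N5, the azide end that is bonded to C2 on the right-hand side. On the right-hand side it sits on that same N5, now a ring atom, so on both sides it stands directly on an atom whose bonds change.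

Which member has the lower, that is the more negative, reaction energy is said only for differences above 1.0 kcal/mol; the structures of reactants and products were optimised once, at B3LYP-D3(BJ)/def2-SVP, and both levels use them; the four reaction energies are electronic energies, computed for the gas phase; a reaction energy is, for both members, the difference between the separate, relaxed molecules of the two sides, left-hand side subtracted from right-hand side.

The reaction energies at B3LYP/def2-SVP are -24.9 kcal/mol (the methyl member) and -23.4 kcal/mol (the vinyl member): the methyl member is lower in reaction energy by 1.5 kcal/mol.

The methyl member's reaction energy at B3LYP-D3(BJ)/def2-SVP amounts to -34.2 kcal/mol, the vinyl member's to -33.6 kcal/mol; with a difference of 0.6 kcal/mol no lower member is named.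

The difference, the vinyl member's reaction energy less the methyl member's, is itself a reaction energy: that of a formal exchange, the vinyl member's reaction run forwards and the methyl member's run backwards.

As the level changes, the methyl member's reaction energy shifts by -9.3 kcal/mol, the vinyl member's by -10.2 kcal/mol: the difference goes from +1.5 kcal/mol to +0.6 kcal/mol, a change of 0.9 kcal/mol.

Within the class (837 counted pairs from 758 reactions), a pair's difference changes by a median of 0.6 kcal/mol, against 7.1 kcal/mol for a reaction energy alone, both as sizes; in eight pairs out of ten the change is 1.2 kcal/mol or less; of 578 pairs with a lower member at B3LYP/def2-SVP, that member is still the lower at B3LYP-D3(BJ)/def2-SVP in 501, the other one in none, and the call is too close in 77; this pair was itself counted for the class.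

Looking ahead to the next pair of this class, the difference at B3LYP-D3(BJ)/def2-SVP can be put equal to the one at B3LYP/def2-SVP, a rule that is off by 1.2 kcal/mol or less eight times out of ten; in 501 of the 578 ranked pairs the lower member stays the same; for a single reaction energy the median shift is 7.1 kcal/mol: at least twice a difference's 0.6 kcal/mol; the counts compare one setting with the other and give no verdict on either level.

This pair's own difference changes by 0.9 kcal/mol between the two settings, within the rule's 1.2 kcal/mol; and a ranking is possible at B3LYP/def2-SVP (the methyl member lower) but not at B3LYP-D3(BJ)/def2-SVP.

How often such an estimate holds was counted on some computed cases of the class; for further cases it may hold less often.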